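The 2-fluorophenyl member: `O=[C:7]1[CH2:4][C@:8](c2ccccc2)(c2ccccc2F)[O:1]1>>O=[C:7]=[O:1].Fc1ccccc1[C:8](c1ccccc1)=[CH2:4]`. The 4-fluorophenyl member: `O=[C:7]1[CH2:4][C@@:8](c2ccccc2)(c2ccc(F)cc2)[O:1]1>>O=[C:7]=[O:1].Fc1ccc([C:8](c2ccccc2)=[CH2:4])cc1`.

As drawn, from left to right, either reaction is a loss of carbon dioxide from a beta-lactone ([2+2] cycloreversion to an alkene).

Same in the 2-fluorophenyl member and the 4-fluorophenyl member: a four-membered ring of one oxygen and three carbons, with a carbonyl oxygen outside the ring on one of those carbons. Going round the ring, O1 is bonded to the carbonyl carbon C7, C7 to the methylene carbon C4, C4 to C8, and C8 back to O1. C8 is quaternary: it carries O1, C4, a plain phenyl ring and a fluorinated phenyl ring. Two bonds break, C4-C7 and C8-O1. O1-C7 rises to a double bond, and C4-C8 rises to a double bond. C7, O1 and the carbonyl oxygen make up the carbon dioxide. The other product is an alkene with a methylene end at C4 and both aryl rings on C8.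

The one change is the fluorinated ring on C8, an atom whose bond to O1 breaks. In the 2-fluorophenyl member, the fluorine stands on the ring carbon adjacent to the one bonded to C8, three bonds from C8. In the 4-fluorophenyl member, it stands on the ring carbon opposite that one, five bonds from C8.

The two barriers have the same kind of zero: the reactant at its lowest located minimum; the barriers are given at B3LYP-D3(BJ)/def2-SVP, in the gas phase, all of them; gaps of 1.0 kcal/mol or less are left uncalled; no structure is optimised anew for the other kind of energy: geometries and harmonic frequencies are those of B3LYP-D3(BJ)/def2-SVP; 298.15 K and 1 atm, ideal gas, are the conditions of the free energies.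

In electronic energy, the 2-fluorophenyl member has a barrier of 29.7 kcal/mol and the 4-fluorophenyl member one of 26.6 kcal/mol; the 4-fluorophenyl member's is the lower by 3.1 kcal/mol.

In free energy the barrier is 27.2 kcal/mol for the 2-fluorophenyl member and 24.8 kcal/mol for the 4-fluorophenyl member; between the two lies a gap of 2.4 kcal/mol, the 4-fluorophenyl member being the lower.

Going from electronic energy to free energy, the barrier of the 2-fluorophenyl member moves by -2.5 kcal/mol, that of the 4-fluorophenyl member by -1.8 kcal/mol; the gap between the two, counted as the 4-fluorophenyl member's barrier less the 2-fluorophenyl member's, changes from -3.1 kcal/mol to -2.4 kcal/mol, by 0.7 kcal/mol.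

Over 196 counted pairs, made of 106 reactions of this class, 3.1 kcal/mol is the median size of a barrier's move and 0.3 kcal/mol that of a gap's; eight of ten gaps move by 0.7 kcal/mol or less; of the 151 pairs whose gap is called in electronic energy, the order in free energy is the same in 142, the reverse in none and too close to call in 9; this pair is among those counted.

If a further pair of this class is in question, the gap in free energy is usually found within 0.7 kcal/mol of the gap in electronic energy; the barriers themselves move at least twice as far: 3.1 kcal/mol in the median against 0.3 kcal/mol; none of these numbers says how accurate the harmonic treatment is.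

The gap of this pair moves by 0.7 kcal/mol, which lies within the 0.7 kcal/mol that covers eight cases of ten; the order of the two holds, with the 4-fluorophenyl member the lower in electronic energy as in free energy.

How often such an estimate holds was counted on some computed cases of the class; for further cases it may hold less often.

B3LYP-D3(BJ)/def2-SVP puts the electronic barriers too low: on the same geometries ωB97M-V/def2-TZVP gives 36.8 kcal/mol for the 2-fluorophenyl member and 34.0 kcal/mol for the 4-fluorophenyl member.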